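`C/[CH:7]=[N:8]/N.O=[CH:3][NH:4]O`

Trust only what is drawn. C7 carries a methyl group and one hydrogen, and a double bond ties it to N8. N8 carries an amino group. C3 is a formyl carbon, and it is bonded to N4, which carries a hydroxy group and one hydrogen. C7 and N8 sit in one molecule, C3 and N4 in the other.

The step as drawn is `C/[CH:7]=[N:8]/N.O=[CH:3][NH:4]O>>C[CH:7]([N:8](N)[CH:3]=O)[NH:4]O`. C7-N4 forms, N8-C3 forms, N4-C3 breaks, and C7-N8 drops to a single bond. At the transition state the reacting atoms form a ring of four atoms.

The forecaster reasoned that the lone pair of N8 would attack C3. It reasoned that this attack would weaken N4-C3 and that N4 could leave. The forecaster concluded that N4-C3 would change before C7-N4. The forecaster pictured a path in two stages in which N8 would near C3 and then C7-N4 would close. The transition state should be central on that path. The forecaster judged the barrier from two costs that it expected: poor overlap in the ring of four atoms and a carbonyl carbon that would resist turning tetrahedral.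

Now test all of this. Barriers are counted from the complex of the two partners; unless something else is named they are given in electronic energy, in the gas phase, at B3LYP-D3(BJ)/def2-SVP. By bond order is meant the Wiberg bond order in the IAO basis, by charge the IAO charge.

Start with the pairs C7, N4 and N8, C3: how far apart are they, and what is there of N4-C3? At 2% of the stretch of the path in which the bonds change the electronic energy at B3LYP-D3(BJ)/def2-SVP in the gas phase is 26.7 kcal/mol above the complex of the two partners, with C7-N4 at 2.43 Å (bond order 0.02), N8-C3 at 2.30 Å (0.06), N4-C3 at 1.40 Å (1.12).

How high is the pass through the ring of four atoms? The calculation finds a barrier in electronic energy above the complex of the two partners at B3LYP-D3(BJ)/def2-SVP in the gas phase that comes to 54.2 kcal/mol. Beside it stands a barrier in electronic energy above the complex of the two partners at ωB97M-V/def2-TZVP//B3LYP-D3(BJ)/def2-SVP in the gas phase that comes to 53.3 kcal/mol. As to the height, the blind forecast of 40.0 kcal/mol for the barrier in electronic energy above the complex of the two partners at B3LYP-D3(BJ)/def2-SVP in the gas phase was 14.2 kcal/mol too low.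

Where on the path does this pass lie? The transition state comes at 32% of the stretch of the path in which the bonds change. The blind forecast that the transition state would be central does not hold: judged by how far the bond changes have come, the transition state is early.

Do C7-N4 and N8-C3 move as a pair? Along the path C7-N4 and N8-C3 change together. The blind forecast that the path would run in two stages does not hold: along the path the bonds change in one stage.

And where does each of C7-N4 and N4-C3 reach the middle of its change? C7-N4 reaches half of its change at 37% of the stretch of the path in which the bonds change, and N4-C3 reaches half of its change at 49% of that stretch. The blind forecast that N4-C3 would change before C7-N4 along the path has the numbers leaning against it: they put C7-N4 ahead, though not by enough on every measure for a firm call.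

What remains of N4-C3 near the close of the stretch? At 99% of the stretch of the path in which the bonds change the electronic energy at B3LYP-D3(BJ)/def2-SVP in the gas phase is 14.8 kcal/mol above the complex of the two partners, with C7-N4 at 1.48 Å (bond order 0.98), N8-C3 at 1.40 Å (1.12), N4-C3 at 2.42 Å (0.04). The point at 99% of that stretch is not the path's end: its energy stands 20.1 kcal/mol above the minimum at the product end of the path. The step has a reaction energy of -5.3 kcal/mol in electronic energy between the minima at the two ends of the path at B3LYP-D3(BJ)/def2-SVP in the gas phase.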